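What can be read from the drawings alone? In the diene `F[C:8]([CH:3]=[CH2:2])=[CH2:4]`, C8 bears a fluorine and stands between C3 and the methylene end C4, and C2 is the other methylene end. In the aldehyde `c1csc([CH:6]=[O:1])c1`, C6 carries O1, one hydrogen and a thiophene ring. The product `F[C:8]1=[CH:3][CH2:2][C@H:6](c2cccs2)[O:1][CH2:4]1` is a six-membered ring. C2-C6 forms and C4-O1 forms. C2-C3 drops to a single bond, C8-C4 drops to a single bond, C6-O1 drops to a single bond, and C3-C8 rises to a double bond. The reacting atoms form a ring of six atoms at the saddle point, in the exo shape.

How high should the climb be? The forecaster reasoned that the thiophene ring takes away some of the carbonyl carbon's electrophilicity. It reasoned that a carbonyl group lacking a strong acceptor would be a sluggish partner for a plain diene. For the reaction energy, the forecaster argued that pi bonds are traded for sigma bonds, so the step should release energy. It expected the release to stay behind that of an all-carbon case, because the carbonyl pi bond was thought to be strong and the aldehyde would give up its conjugation with the thiophene.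

A number needs its convention: energies are given in electronic energy at ωB97M-V/def2-TZVP//B3LYP-D3(BJ)/def2-SVP in the gas phase, unless something else is named, and a barrier is counted from the separated molecules. The saddle point then stands at a barrier of 32.2 kcal/mol in electronic energy above the separated molecules at ωB97M-V/def2-TZVP//B3LYP-D3(BJ)/def2-SVP in the gas phase. On the height of the climb, the blind forecast of 31.0 kcal/mol for the barrier in electronic energy above the separated molecules at ωB97M-V/def2-TZVP//B3LYP-D3(BJ)/def2-SVP in the gas phase was 1.2 kcal/mol too low, which counts as a hit. Across the whole step the computed change is a -21.4 kcal/mol reaction energy in electronic energy between the separate, relaxed molecules of the two sides at ωB97M-V/def2-TZVP//B3LYP-D3(BJ)/def2-SVP in the gas phase. The blind forecast of -16.0 kcal/mol for the reaction energy in electronic energy between the separate, relaxed molecules of the two sides at ωB97M-V/def2-TZVP//B3LYP-D3(BJ)/def2-SVP in the gas phase was 5.4 kcal/mol too high.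

From where else can one count? The two partners form a complex, and from it the calculation finds a barrier of 31.9 kcal/mol in electronic energy above the complex of the two partners at ωB97M-V/def2-TZVP//B3LYP-D3(BJ)/def2-SVP in the gas phase. At the geometry's own level, counted from the complex of the two partners the barrier in electronic energy at B3LYP-D3(BJ)/def2-SVP in the gas phase is 1.2 kcal/mol higher than counted from the separated molecules. One caution: in a basis of this size each partner borrows the other's basis functions once the two are close, which lowers the complex and the transition state by a few kcal/mol against the separated molecules (basis-set superposition).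

What do other levels say of the same geometries? Side by side, keeping the structures of the saddle point and of the minima on both sides as B3LYP-D3(BJ)/def2-SVP gave them, the barrier in electronic energy above the separated molecules in the gas phase is 26.5 kcal/mol at B3LYP-D3(BJ)/def2-SVP, 31.5 kcal/mol at M06-2X/def2-TZVP, 26.8 kcal/mol at PBE0-D3(BJ)/def2-TZVP, 30.2 kcal/mol at ωB97X-D/def2-SVP and 32.2 kcal/mol at ωB97M-V/def2-TZVP. Each shift can be asked for in turn: set against B3LYP-D3(BJ)/def2-SVP, M06-2X/def2-TZVP//B3LYP-D3(BJ)/def2-SVP raises the barrier, counted from the separated molecules, by 5.0 kcal/mol, both in electronic energy in the gas phase. Next, set against B3LYP-D3(BJ)/def2-SVP, ωB97X-D/def2-SVP//B3LYP-D3(BJ)/def2-SVP raises the barrier, counted from the separated molecules, by 3.7 kcal/mol, both in electronic energy in the gas phase. Finally, set against B3LYP-D3(BJ)/def2-SVP, PBE0-D3(BJ)/def2-TZVP//B3LYP-D3(BJ)/def2-SVP moves the barrier, counted from the separated molecules, by 0.4 kcal/mol, which counts as about the same, both in electronic energy in the gas phase.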